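How high is the barrier for the step `[N:1](=[N:7]\[c:5]1[cH:10][cH:2][c:9](F)cc1F)/c1ccc(c2CCCCc12)NC[C@@H]1CCCN2[C@@H]1CCCC2.[CH3:6]>>C1[C:9](=[CH:2][C@@H:10]([C:5](C=1F)/[N:7]=[N:1]/c1c2CCCCc2c(NC[C@@H]2CCCN3CCCC[C@H]23)cc1)[CH3:6])F`, and how long is the forming bond C10-C6 at its transition state?

The forecaster pictured a methyl radical adding to C10 to give a cyclohexadienyl radical. The forecaster judged that a ring carbon bearing only hydrogen would offer easy access. The forecaster reasoned that the new radical should carry its spin mainly on C5, on C2 and on the ring carbon between the two fluorine-bearing carbons. Spin on C5 should spread through the azo unit onto N1 and on into the second ring with its amino group. The forecaster concluded that this spreading would make the addition easier than addition to plain benzene. The forecaster assumed that the fluorines would add only a mild polarization from nodal positions of the spin. The electronic barrier should lie somewhat under that of an unactivated arene. The forecaster reasoned that joining two separate species in the gas phase at standard pressure would cost translational and rotational entropy. The forecaster mistakenly assumed that zero-point changes would offset part of that cost, though in such an addition they raise the barrier further. The forecaster inferred its free-energy barrier from these two parts. The forecaster pictured an early transition state. It expected the forming bond there to run slightly beyond its length for benzene because of the same stabilization.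

In kind, the step is an addition of a small carbon radical to a carbon of a six-membered aromatic ring.

Now to the structures themselves. In the substrate the fluorinated ring carries the azo unit on C5, through the bond C5-N7. C10 is a ring neighbour of C5 and bears hydrogen. C2 lies beside C10, and C9, which bears a fluorine, lies beside C2. The second fluorine stands on the other ring neighbour of C5. N1 joins the azo unit to a second aromatic ring, which carries the amino side chain and is fused to a saturated six-membered ring. Only one bond forms, C10-C6, and none breaks. In the drawn product C10 bears its hydrogen and the methyl group, and C5 is the radical centre. There C10-C5 and C2-C10 drop to single bonds, and C9-C2 rises to a double bond. Both structures draw C5-N7 as a single bond and N7-N1 as a double bond. Their lengths come from the calculation alone.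

The height of the step comes next. Barriers count from the isolated molecules, in gas-phase free energy (1 atm, 298 K, Grimme's treatment of low modes). The neural network potential OrbMol v2 gave both energies and geometries. The addition of the methyl radical to the substrate has a barrier of 16.5 kcal/mol. The blind guess of 14.5 kcal/mol for the barrier lies 2.0 kcal/mol under the calculated value. The balance of the whole step is a reaction energy that comes to -10.8 kcal/mol between the separated, relaxed molecules of the two sides. The path was traced from a single initial conformer.

The geometry answers the second half of the question, and three pictures can be set side by side. The ring bonds around the attacked carbon open with a C10-C5 separation of 1.39 Å in the path's first minimum, C2-C10 at 1.38 Å at the path's reactant end and C9-C2 at 1.38 Å in the path's first minimum. The azo unit and its link to the ring show C5-N7 at 1.42 Å at the path's reactant end and N7-N1 at 1.24 Å at the reactant end of the path. The next picture has C10-C5 at 1.42 Å in the transition state, C2-C10 at 1.41 Å in the transition structure and C9-C2 at 1.37 Å in the transition structure. On the azo side it has C5-N7 at 1.40 Å at the transition state and N7-N1 at 1.25 Å in the transition state. The third picture has a C10-C5 distance of 1.51 Å at the path's end, C2-C10 at 1.50 Å at the path's product end and C9-C2 at 1.33 Å in the path's last minimum. On the azo side it shows C5-N7 of length 1.31 Å at the product end of the path and N7-N1 at 1.32 Å at the product end. The bond named in the question shows C10-C6 at 1.54 Å at the path's product end and C10-C6 at 2.26 Å at the saddle. The guess of 2.29 Å for C10-C6 is 0.03 Å longer than the calculated value. The potential imitates ωB97M-V/def2-TZVPD. To agree with DFT on like steps, the energy of the separated reactants was raised by four tenths of a kcal/mol.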